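On the alkene `C[Si](C)(C)[C:6](C)=[CH2:3]`, C6 carries a trimethylsilyl group and a methyl group, and C3 is a methylene end. The ring `[cH:11]1[cH:7][n:5][n:8][cH:10][n:4]1` has six atoms, three of them nitrogen. C7 carries one hydrogen and sits between C11 and N5, while C10 carries one hydrogen and sits between N8 and N4. The whole change as drawn is `[cH:11]1[cH:7][n:5][n:8][cH:10][n:4]1.C[Si](C)(C)[C:6](C)=[CH2:3]>>C[Si](C)(C)[C@@:6]1(C)[C@H:10]2[N:8]=[N:5][C@H:7]([CH:11]=[N:4]2)[CH2:3]1`. The step drawn here, read from left to right, is a Diels-Alder reaction of an azine with an alkene.

Two new bonds form, C7-C3 and C10-C6, and C3-C6 drops to a single bond. In the ring, N5-N8 rises to a double bond, and C11-N4 rises to a double bond. In the product, C7 and C10 are linked by three bridges of two atoms each: N5-N8, C11-N4 and C3-C6.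

The saddle point and the minima on both sides were optimised at B3LYP-D3(BJ)/def2-SVP. Each further level is a single point on those geometries. How high is the barrier, what is the reaction energy, and how far do these numbers differ from level to level?

The level is B3LYP-D3(BJ)/def2-SVP in the gas phase and the energies are given in electronic energy, unless something else is named; a barrier is counted from the separated molecules. For the step as drawn, the calculation finds a 13.0 kcal/mol barrier in electronic energy above the separated molecules at B3LYP-D3(BJ)/def2-SVP in the gas phase. The step also comes with a reaction energy in electronic energy between the separate, relaxed molecules of the two sides at B3LYP-D3(BJ)/def2-SVP in the gas phase that comes to -14.2 kcal/mol.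

Now for the single points, beginning with B3LYP-D3(BJ)/def2-TZVP. Here the computed result is an 18.0 kcal/mol barrier in electronic energy above the separated molecules at B3LYP-D3(BJ)/def2-TZVP//B3LYP-D3(BJ)/def2-SVP in the gas phase. That single point also carries a reaction energy in electronic energy between the separate, relaxed molecules of the two sides at B3LYP-D3(BJ)/def2-TZVP//B3LYP-D3(BJ)/def2-SVP in the gas phase that comes to -7.8 kcal/mol. Set against B3LYP-D3(BJ)/def2-SVP, B3LYP-D3(BJ)/def2-TZVP//B3LYP-D3(BJ)/def2-SVP raises the barrier, counted from the separated molecules, by 5.0 kcal/mol, both in electronic energy in the gas phase.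

What does a second functional give? Its first single point has a 14.0 kcal/mol barrier in electronic energy above the separated molecules at M06-2X/6-311+G(d,p)//B3LYP-D3(BJ)/def2-SVP in the gas phase. Alongside stands a reaction energy in electronic energy between the separate, relaxed molecules of the two sides at M06-2X/6-311+G(d,p)//B3LYP-D3(BJ)/def2-SVP in the gas phase that comes to -17.9 kcal/mol. Set against B3LYP-D3(BJ)/def2-SVP, M06-2X/6-311+G(d,p)//B3LYP-D3(BJ)/def2-SVP moves the barrier, counted from the separated molecules, by 1.0 kcal/mol, which counts as about the same, both in electronic energy in the gas phase.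

Keeping that functional and changing the basis set gives a 16.9 kcal/mol barrier in electronic energy above the separated molecules at M06-2X/def2-TZVP//B3LYP-D3(BJ)/def2-SVP in the gas phase. With it comes a reaction energy in electronic energy between the separate, relaxed molecules of the two sides at M06-2X/def2-TZVP//B3LYP-D3(BJ)/def2-SVP in the gas phase that comes to -14.5 kcal/mol. Set against B3LYP-D3(BJ)/def2-SVP, M06-2X/def2-TZVP//B3LYP-D3(BJ)/def2-SVP raises the barrier, counted from the separated molecules, by 4.0 kcal/mol, both in electronic energy in the gas phase.

And a third functional? The calculation returns a 13.3 kcal/mol barrier in electronic energy above the separated molecules at PBE0-D3(BJ)/def2-TZVP//B3LYP-D3(BJ)/def2-SVP in the gas phase. Beside that barrier stands a reaction energy in electronic energy between the separate, relaxed molecules of the two sides at PBE0-D3(BJ)/def2-TZVP//B3LYP-D3(BJ)/def2-SVP in the gas phase that comes to -18.8 kcal/mol. Set against B3LYP-D3(BJ)/def2-SVP, PBE0-D3(BJ)/def2-TZVP//B3LYP-D3(BJ)/def2-SVP moves the barrier, counted from the separated molecules, by 0.4 kcal/mol, which counts as about the same, both in electronic energy in the gas phase.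

One functional remains, and it has a 15.9 kcal/mol barrier in electronic energy above the separated molecules at ωB97X-D/def2-SVP//B3LYP-D3(BJ)/def2-SVP in the gas phase. That single point closes with a reaction energy in electronic energy between the separate, relaxed molecules of the two sides at ωB97X-D/def2-SVP//B3LYP-D3(BJ)/def2-SVP in the gas phase that comes to -19.6 kcal/mol. Set against B3LYP-D3(BJ)/def2-SVP, ωB97X-D/def2-SVP//B3LYP-D3(BJ)/def2-SVP raises the barrier, counted from the separated molecules, by 2.9 kcal/mol, both in electronic energy in the gas phase.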